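I start with what both paths share. The starting structures are the same, and the reaction as drawn is `[CH2:6]=[NH+:3][CH2-:7].CC[C:4](C)=[CH2:9]>>CC[C@:4]1(C)[CH2:7][NH:3][CH2:6][CH2:9]1`. The three-atom partner is `[CH2:6]=[NH+:3][CH2-:7]`. N3 stands in the middle of this dipole, with C6 and C7 as its two carbon ends. N3 carries the formal plus and C7 the formal minus. The alkene is `CC[C:4](C)=[CH2:9]`. C4 carries a methyl group and an ethyl group, and C9 is a methylene end.

I commit to the bonds now. Two bonds form: C6-C9 and C7-C4. Each carbon end of the dipole takes one alkene carbon. C6-N3 drops to a single bond. C9-C4 drops to a single bond too. Next I trace the drawn product ring: C4, C7, N3, C6, C9, and back to C4. That makes five atoms. N3 ends neutral and keeps its hydrogen, and C4 ends as a ring carbon with the methyl and ethyl groups still on it.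

Where, then, is the fork? The bond list gives me none, with the same two bonds on each path. The fork lies in the name. With methyl as the reference group on the alkene, path 1 is endo and path 2 is exo. I check the product side. Path 1 ends at `CC[C@@:4]1(C)[CH2:9][CH2:6][NH:3][CH2:7]1` and path 2 ends at `CC[C@:4]1(C)[CH2:9][CH2:6][NH:3][CH2:7]1`. The two drawings are mirror images, but the handedness drawn at C4 is arbitrary: each path gives both enantiomers.

I hold three questions open. How do the two new bonds stand at each transition state? How high is each barrier? What gap lies between the barriers? I set no ranking yet.

I need my conventions in place before any number. Unless the sentence names something else, read every energy as electronic energy at ωB97M-V/def2-TZVP on geometries from B3LYP-D3(BJ)/def2-SVP in the gas phase and every barrier as measured from the separated molecules. The bond orders are of Wiberg's kind, in the IAO basis and the charges are IAO charges, at B3LYP-D3(BJ)/def2-SVP.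

I take path 1 to its saddle point. Of C6-C9 and C7-C4, which has come further? At the transition state of path 1, C6-C9 and C7-C4 are about equally far along. I ask the same of path 2. At the transition state of path 2, C6-C9 and C7-C4 are about equally far along. Where do these saddle points sit along their paths? The transition state is early in both paths.

Now the heights, with the two paths side by side. The barrier in electronic energy above the separated molecules at ωB97M-V/def2-TZVP//B3LYP-D3(BJ)/def2-SVP in the gas phase on path 1, 3.3 kcal/mol, and that on path 2, 3.3 kcal/mol, are about the same. I want the gap as a number of its own. The barrier in electronic energy above the separated molecules at ωB97M-V/def2-TZVP//B3LYP-D3(BJ)/def2-SVP in the gas phase of path 2 and that of path 1 lie 0.0 kcal/mol apart, which counts as about the same. My verdict goes here: path 2 and path 1 lie too close to name a winner.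

What sets the two transition states apart? I go through the bond changes and the charges on the four carbons that react. The two paths are about the same in the share of its change in bond order that C6-C9 has made, the share of its change in bond order that C7-C4 has made, the charge on C6, the charge on C7, the charge on C9 and the charge on C4, all at the transition state.

Next I turn to the product end of each path. How do the reaction energies stand? The reaction energy in electronic energy between the separate, relaxed molecules of the two sides at ωB97M-V/def2-TZVP//B3LYP-D3(BJ)/def2-SVP in the gas phase on path 1, -70.4 kcal/mol, and that on path 2, -70.4 kcal/mol, are about the same.

One check remains, at the level of the geometries. How do the two barriers stand there? The barrier in electronic energy above the separated molecules at B3LYP-D3(BJ)/def2-SVP in the gas phase on path 1, 0.8 kcal/mol, and that on path 2, 0.8 kcal/mol, are about the same.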